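`CC(=O)[C:10]1=[C:2](C(C)(C)C)[O:9][C:1](=[O:5])[C:8]1=[O:7]>>CC(=O)[C:10]([C:2](C(C)(C)C)=[O:9])=[C:8]=[O:7].[C-:1]#[O+:5]`

`CC(C)(C)[C:2]1=[C:10](c2ccncc2)[C:8](=[O:7])[C:1](=[O:5])[O:9]1>>CC(C)(C)[C:2]([C:10](c1ccncc1)=[C:8]=[O:7])=[O:9].[C-:1]#[O+:5]`

One class holds both reactions shown: taken from left to right as drawn, either one is a loss of carbon monoxide from a furan-2,3-dione to an alpha-oxoketene.

The single change between the two structures is the group on C10: an acetyl group in the acetyl member, a 4-pyridyl group in the 4-pyridyl member. The left-hand side of each reaction is one molecule with a five-membered ring. Its ring atoms are C1, C8, C10, C2 and O9; O5 stands on C1 as a carbonyl oxygen, O7 on C8. The right-hand side of each reaction is two separate molecules. One is carbon monoxide, made of C1 and O5. The other is an open chain, with a ketone at C2, which holds O9, and a ketene unit of C10, C8 and O7. Two bonds break, the same two in both reactions: O9-C1 and C1-C8. No pair of atoms is newly joined on the right-hand side. O9-C2 rises to a double bond, and C8-C10 rises to a double bond. C1-O5 rises to a triple bond. C10-C2 drops to a single bond. The changed group stands on C10 on each side, and C10 is an atom whose bonds change: C8-C10 and C10-C2 both end there. On the left-hand side C10 is a ring atom between C2 and C8; on the right-hand side it is the chain atom between the ketone carbon C2 and the ketene carbon C8. The two broken bonds lie further off: C1-C8 reaches C8, a neighbour of C10, and O9-C1 reaches O9, bonded to C2, the other neighbour.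

The reaction energies compared are electronic ones, from the single level B3LYP-D3(BJ)/def2-SVP; lower means further towards the negative; at 1.0 kcal/mol or less apart, two reaction energies are too close to call; the four numbers rest on the structures optimised in the gas phase; one definition serves both members: right-hand side less left-hand side, taken between the separate, relaxed molecules of the two sides. In the gas phase the reaction energy of the acetyl member is 20.8 kcal/mol and that of the 4-pyridyl member 22.0 kcal/mol: a difference of 1.2 kcal/mol, and the acetyl member lies lower. In a conductor-like polarizable continuum model of acetonitrile, 21.6 kcal/mol is computed as the reaction energy of the acetyl member, 24.4 kcal/mol as that of the 4-pyridyl member; the acetyl member's reaction energy is the lower of the two, by 2.8 kcal/mol. Run the 4-pyridyl member's reaction forwards and the acetyl member's backwards, on paper: the energy of that exchange is the 4-pyridyl member's reaction energy less the acetyl member's. Putting the conductor-like model of acetonitrile in place of the gas phase shifts the acetyl member's reaction energy by +0.8 kcal/mol and the 4-pyridyl member's by +2.4 kcal/mol: the difference goes from +1.2 kcal/mol to +2.8 kcal/mol, a change of 1.6 kcal/mol. The count for this class covers 387 pairs built from 281 reactions: 0.4 kcal/mol is the median size of a difference's change, 1.8 kcal/mol that of a reaction energy's shift; in eight pairs out of ten the change is 1.0 kcal/mol or less; a lower member can be named in the gas phase in 227 pairs: in the conductor-like model of acetonitrile the same member is lower in 215, the other in 1, and the call is too close in 11; this pair was itself counted for the class. If a pair is a new one of this class, carry the difference in the gas phase over unchanged; eight times out of ten the difference in the conductor-like model of acetonitrile lies within 1.0 kcal/mol of that; the lower member stays the lower in 215 of 227 pairs that can be ranked; for a single reaction energy the median shift is 1.8 kcal/mol: at least twice a difference's 0.4 kcal/mol; the accuracy of the continuum model is not what these counts test. This pair's own difference changes by 1.6 kcal/mol between the two settings, outside the rule's 1.0 kcal/mol; the acetyl member stays the lower member, in the gas phase and in the conductor-like model of acetonitrile.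

How often such an estimate holds was counted on some computed cases of the class; for further cases it may hold less often.

With the geometries unchanged, a better level, ωB97M-V/def2-TZVP, gives gas-phase reaction energies of +12.4 kcal/mol for the acetyl member and +16.0 kcal/mol for the 4-pyridyl member.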